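The forecaster thought first of the benzene ring in the starting ether. The step as drawn is `COC(=O)[c:7]1cc[c:4]([O:1][CH2:8]/[CH:9]=[CH:3]/C)[cH:5][cH:10]1>>COC(=O)[C:7]1=[CH:10][C@H:5]([C@H:3](C)[CH:9]=[CH2:8])[C:4](=[O:1])C=C1`. The step drawn here, read from left to right, is a Claisen-type [3,3]-sigmatropic rearrangement of an allyl vinyl or allyl aryl ether, sulfide or amine.

In the starting ether, O1 joins C4 of the ring to the methylene carbon C8 of a four-carbon chain. The chain has its double bond between C9 and C3, and C3 bears a methyl group. C5 is a ring carbon next to C4, and C7, across the ring from C4, bears the ester group. C5-C3 forms and O1-C8 breaks. C4-O1 rises to a double bond, and so does C8-C9, while C9-C3 drops to a single bond. In the carbon ring, C5-C4 and C5-C10 drop to single bonds and C10-C7 rises to a double bond. C5 ends up with a hydrogen and a side chain that carries the methyl group and a vinyl end.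

Undoing the benzene ring should cost energy that an open-chain shift would not have to pay. The forecaster argued that the ester group on C7 should make C5 a poorer nucleophile toward C3. The forecaster reasoned that a boat arrangement would add to the cost through eclipsing along the forming and breaking bonds. The forecaster inferred one figure for the barrier from these costs. For the geometry, O1-C8 was expected to be clearly stretched. C5-C3 was expected to stay long, because the ring should resist pyramidalizing C5 until late. The boat arrangement should loosen the forming bond slightly further. The forecaster reasoned that the breaking would be further along than the making, and that the ring would already be substantially disrupted. The forecaster concluded that the transition state would be central overall.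

The energies come next: unless something else is named, barriers are counted from the minimum at the reactant end of the path and given in electronic energy, in the gas phase, at ωB97M-V/def2-TZVP//B3LYP-D3(BJ)/def2-SVP. In the calculation the climb comes to a 42.8 kcal/mol barrier above the minimum at the reactant end of the path, in electronic energy at ωB97M-V/def2-TZVP//B3LYP-D3(BJ)/def2-SVP in the gas phase. The blind forecast of 39.0 kcal/mol for the barrier in electronic energy above the minimum at the reactant end of the path at ωB97M-V/def2-TZVP//B3LYP-D3(BJ)/def2-SVP in the gas phase turned out 3.8 kcal/mol too low. The far end of the path brings a reaction energy that comes to 13.3 kcal/mol between the minima at the two ends of the path, in electronic energy at ωB97M-V/def2-TZVP//B3LYP-D3(BJ)/def2-SVP in the gas phase.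

The path runs in one stage, through a saddle point with a single imaginary frequency of 263i cm-1. The six atoms of the ring in which the bonds form and break lie roughly as in the boat form of cyclohexane at that saddle point.

For the new carbon-carbon bond, the path closes with C5-C3 measuring 1.57 Å at the product end of the path and, on its way there, passes through C5-C3 measuring 2.29 Å at the transition state. The forecast of 2.32 Å for C5-C3 turned out 0.03 Å too long, which counts as a hit. The carbon-oxygen bond is the other half of the question: the path opens with O1-C8 measuring 1.42 Å at the reactant end of the path and passes through O1-C8 measuring 2.37 Å at the transition state. The forecast of 1.98 Å for O1-C8 turned out 0.39 Å too short.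

The charges are IAO charges and the bond orders are of Wiberg's kind, in the IAO basis, at B3LYP-D3(BJ)/def2-SVP. In these terms the optimised structure has a C5-C3 bond order of 0.33 at the transition state and an O1-C8 bond order of 0.16. C5-C3 has covered 36% of the way to its product bond order, and O1-C8 has covered 83% of the way to its product bond order. Of the stretching of the two forming and breaking bonds in the imaginary mode, C5-C3 makes up 64%.

The remaining bonds of the rearranging framework carry values of their own. Around O1 and C4 the structure has a C4-O1 bond order of 1.54 at the transition state beside a C5-C4 bond order of 1.13. Along the chain it has a C8-C9 bond order of 1.63 and a C9-C3 bond order of 1.33. In the carbon ring stand a C5-C10 bond order of 1.32 and a C10-C7 bond order of 1.48. At the two ends of the breaking bond, the starting ether has -0.32 e on O1 at the reactant end of the path and -0.04 e on C8, and the saddle point has -0.46 e on O1 at the transition state and -0.17 e on C8.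

The two forming and breaking bonds have made 59% of their change in bond order on average, with a synchronicity of 0.60 at the transition state. The blind forecast that the transition state would be central holds: the transition state is central.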